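`N#C[C:9]#[N+:7][O-:3].C/[CH:1]=[CH:5]\Cl>>C[C@@H:1]1[O:3][N:7]=[C:9](C#N)[C@@H:5]1Cl` is the chloro member and `N#C[C:9]#[N+:7][O-:3].C/[CH:1]=[CH:5]\C#N>>C[C@@H:1]1[O:3][N:7]=[C:9](C#N)[C@@H:5]1C#N` the cyano member. The pair shown is made of two reactions of a single class: from left to right as drawn, a 1,3-dipolar cycloaddition of a nitrile oxide to an alkene each time. In both reactions the left-hand side holds one and the same nitrile oxide, in which C9 carries a cyano group and is joined through N7 to O3, beside an alkene with a methyl group on C1. The right-hand side of each is a single molecule built around a five-membered ring of C1, O3, N7, C9 and C5. Two bonds are new there: C9-C5 and O3-C1. Each of them links the two molecules of the left-hand side. C5-C1, a double bond on the left-hand side, drops to a single bond inside the ring. C9-N7, drawn as a triple bond on the left-hand side, stands as a double bond on the right-hand side. The positive formal charge on N7 and the negative one on O3 are gone. One group separates the members: a chlorine atom in the chloro member, a cyano group in the cyano member. It sits on C5 on each side, directly on an atom whose bonds change: an alkene carbon on the left-hand side, and on the right-hand side the ring carbon bonded to C9 and C1. The ring of the cyano member carries cyano groups on the neighbouring atoms C9 and C5. Which member has the lower, that is the more negative, reaction energy is said only for differences above 1.0 kcal/mol; only the level changes; the reaction energies stay electronic and in the gas phase; structures are not part of the comparison: reactants and products are those optimised at B3LYP-D3(BJ)/def2-SVP for both levels; both reaction energies are defined alike: the difference between the separate, relaxed molecules of the two sides, with the left-hand side subtracted. The reaction energies at B3LYP-D3(BJ)/def2-SVP are -41.5 kcal/mol (the chloro member) and -34.2 kcal/mol (the cyano member): the chloro member is lower in reaction energy by 7.3 kcal/mol. The chloro member's reaction energy at B3LYP-D3(BJ)/def2-TZVP amounts to -38.4 kcal/mol, the cyano member's to -31.3 kcal/mol, so that the chloro member lies 7.1 kcal/mol lower. On paper, the cyano member's reaction forwards and the chloro member's backwards add up to an exchange, whose energy is the cyano member's reaction energy less the chloro member's. From B3LYP-D3(BJ)/def2-SVP to B3LYP-D3(BJ)/def2-TZVP, +3.1 kcal/mol is the shift of the chloro member's reaction energy and +2.9 kcal/mol that of the cyano member's; that takes the difference from +7.3 kcal/mol to +7.1 kcal/mol: a change of 0.2 kcal/mol. In this class, where 865 pairs of 961 reactions are counted, the median sizes are 4.4 kcal/mol for the shift of a reaction energy and 0.5 kcal/mol for the change of a difference; in eight pairs out of ten the change stays at 0.9 kcal/mol or less; a lower member is named at B3LYP-D3(BJ)/def2-SVP in 624 pairs; at B3LYP-D3(BJ)/def2-TZVP that member stays lower in 541, gives way in none, and the call is too close in 83; this pair was itself counted. If the pair is a new one of this class, no correction is applied: the difference at B3LYP-D3(BJ)/def2-SVP is taken over at B3LYP-D3(BJ)/def2-TZVP, and eight times out of ten that misses by 0.9 kcal/mol or less; in 541 of the 624 ranked pairs the lower member stays the same; for a single reaction energy the median shift is 4.4 kcal/mol, two times the difference's 0.5 kcal/mol or more; agreement between the two settings is counted; the accuracy of either level is a separate matter. Carried over unchanged, this pair's difference would be off by 0.2 kcal/mol, within the 0.9 kcal/mol allowed; the ranking is the same both times: the chloro member lies lower at B3LYP-D3(BJ)/def2-SVP and at B3LYP-D3(BJ)/def2-TZVP.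

How often such an estimate holds was counted on some computed cases of the class; for further cases it may hold less often.

On the same geometries the more reliable ωB97M-V/def2-TZVP gives reaction energies of -51.1 kcal/mol for the chloro member and -45.1 kcal/mol for the cyano member.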